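On seeing the structures, the forecaster thought of a four-centre addition of a carbon-hydrogen bond across an alkene. The drawn reaction is `C[C:7](C)=[CH2:5].[H]/N=[CH:9]/C(C)=C\O>>[H]/N=[C:9](\C(C)=C/O)[C:7](C)(C)[CH3:5]`. H9 sits directly on C9, the very carbon that bonds to C7. The forecaster reasoned that no wider cyclic array would be available, so that the step should be a thermally disfavoured four-centre process. It reasoned that the two methyl groups on C7 would steady a developing positive charge there, and that C9 could then act as the nucleophile. The forecaster judged that this softening would be limited, since a strong bond from an imine carbon to hydrogen would still have to give way within so small a ring. For the geometry, the forecaster pictured the moving hydrogen roughly midway between its two carbons, with the bond to C9 expected to be stretched accordingly. The new carbon-carbon bond was expected to be partly made and to form largely along with the transfer. The forecaster assumed a roughly thermoneutral reaction with making and breaking both advanced but incomplete, and it concluded that the saddle point would be central.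

What must be known before any of this can be tested? To begin with, who is who: partner A is `[H]/N=[CH:9]/C(C)=C\O`, which bears H9 and C9, and partner B is `[CH2:5]=[C:7](C)C`, which bears C5 and C7. As drawn, C7-C9 forms, C5-H9 forms and C9-H9 breaks, and the reacting atoms close a ring of four atoms at the transition state.

Where does the new carbon-carbon bond stand at the saddle point? The optimised structure has C7-C9 at 1.74 Å at the transition state, against C7-C9 at 1.54 Å at the product end of the path. On this distance, the blind forecast of 2.15 Å for C7-C9 at the transition state is 0.41 Å longer than the calculated value.

How far has the hydrogen left C9? The reference is C9-H9 at 1.10 Å at the reactant end of the path, and the saddle point shows C9-H9 at 1.21 Å at the transition state. The forecast of 1.40 Å for C9-H9 is 0.19 Å longer than the calculated value. At the other carbon the calculation finds C5-H9 at 1.66 Å. Is this stationary point a true saddle, and what moves in it? It has a single imaginary frequency of 1001i cm-1, and of the stretching of the three forming and breaking bonds in the imaginary mode, C5-H9 makes up 73%.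

Lengths alone do not say how much bonding is there, and a second measure is needed: by bond order is meant the Wiberg bond order in the IAO basis, by charge the IAO charge, at B3LYP-D3(BJ)/def2-SVP. On that measure C7-C9 has covered 72% of the way to its product bond order at the transition state, while C9-H9 has covered 27% of the way to its product bond order. For the remaining bond, C5-H9 has covered 23% of the way to its product bond order. As for the sequence, along the path C7-C9 changes before C9-H9, and along the path C7-C9 changes before C5-H9. The carbon-carbon bond thus forms ahead of the hydrogen transfer, whereas the forecaster had expected the two to go largely together. What does this come to overall? Across the set, the three forming and breaking bonds have made 41% of their change in bond order on average at the transition state. Concerning the place of the saddle point, the blind forecast that the transition state would be central holds: the saddle point is central.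

Does charge pass between the molecules? In the computed structure partner B has given up 0.22 e of charge at the transition state.

Now the cost, and here a convention has to be fixed: what follows is electronic energy at ωB97M-V/def2-TZVP on geometries from B3LYP-D3(BJ)/def2-SVP in the gas phase wherever nothing else is named, with each barrier counted from the complex of the two partners. Which molecule pays for reaching the saddle geometry? The analysis of the two fragments answers that the electronic distortion energy of partner A at B3LYP-D3(BJ)/def2-SVP in the gas phase, 62.2 kcal/mol, is larger than that of partner B, 17.1 kcal/mol. Set against these costs is an electronic interaction energy of -9.4 kcal/mol between the two distorted partners at the transition state at B3LYP-D3(BJ)/def2-SVP in the gas phase. Between the ends of the path lies a -11.2 kcal/mol reaction energy in electronic energy between the minima at the two ends of the path at ωB97M-V/def2-TZVP//B3LYP-D3(BJ)/def2-SVP in the gas phase. At this level, and between these minima, the reaction is more downhill than the roughly thermoneutral one that the forecaster assumed. How high is the climb itself? From the separated molecules the computation yields a barrier of 69.8 kcal/mol in electronic energy above the separated molecules at B3LYP-D3(BJ)/def2-SVP in the gas phase. From the complex it yields a barrier of 77.3 kcal/mol in electronic energy above the complex of the two partners at ωB97M-V/def2-TZVP//B3LYP-D3(BJ)/def2-SVP in the gas phase. Set beside that number, the blind forecast of 62.0 kcal/mol for the barrier in electronic energy above the complex of the two partners at ωB97M-V/def2-TZVP//B3LYP-D3(BJ)/def2-SVP in the gas phase lies 15.3 kcal/mol under the calculated value.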